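At the reactant end of the path stands `[O:7]=[C:9]([NH2:3])[CH:5]1[CH2:6][CH2:4]1`, a primary amide whose carbonyl carbon C9 carries the oxygen O7, the amino nitrogen N3 and the ring carbon C5. C5 belongs to a three-membered ring with the two methylene carbons C6 and C4. The products are ethene, `[CH2:6]=[CH2:4]`, and an amino-substituted ketene, `[O:7]=[C:9]=[CH:5][NH2:3]`. Reading the two sides against each other gives the list of changes. C5-C6 breaks and C5-C4 breaks, which releases the two methylene carbons as a separate molecule. C6-C4 rises to a double bond. The amino group changes its place: N3-C9 breaks and N3-C5 forms. C9-C5 rises to a double bond, and C9 remains bonded to O7.

Four bonds are thus made or broken as drawn, two of them in the ring and two at the nitrogen. Do the ring bonds and the nitrogen bonds change at one time, or one pair after the other? Where along the path does the transition state lie? How high is the barrier?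

Some conventions are needed for what follows: the charges are IAO charges and the bond orders are of Wiberg's kind, in the IAO basis. In addition, energies are given in electronic energy at B3LYP-D3(BJ)/def2-SVP in the gas phase, unless something else is named, and a barrier is counted from the minimum at the reactant end of the path.

The first place to look is the middle of the path, where the distances from C5 to the two methylene carbons can be set beside the distance from N3 to C5. In the computed path, at 49% of the stretch of the path in which the bonds change the electronic energy at B3LYP-D3(BJ)/def2-SVP in the gas phase is 95.4 kcal/mol above the minimum at the reactant end of the path, with N3-C5 at 1.99 Å (bond order 0.37), N3-C9 at 1.47 Å (0.87), C5-C6 at 2.28 Å (0.24), C5-C4 at 2.54 Å (0.20). The position of the saddle point is the next question, and the calculation finds that the transition state comes at 54% of the stretch of the path in which the bonds change. By the measure of bond change, judged by how far the bond changes have come, the transition state is late.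

The sequence of ring opening and nitrogen shift is given for each pair of bonds. For the new bond at nitrogen, along the path N3-C5 lags behind C5-C6, and along the path N3-C5 lags behind C5-C4. For the old bond at nitrogen, along the path N3-C9 lags behind C5-C6, and along the path N3-C9 lags behind C5-C4. As to the form of the energy profile, the path runs in one stage.

What remains to be inspected is the product end, where the separation of the ethene carbons from C5 and the state of the two nitrogen bonds are of interest. There, at 100% of the stretch of the path in which the bonds change the electronic energy at B3LYP-D3(BJ)/def2-SVP in the gas phase is 63.3 kcal/mol above the minimum at the reactant end of the path, with N3-C5 at 1.43 Å (bond order 0.99), N3-C9 at 2.01 Å (0.20), C5-C6 at 3.01 Å (0.01), C5-C4 at 3.15 Å (0.01).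

The height of the climb is the last question. The path's own saddle point corresponds to a barrier of 96.2 kcal/mol in electronic energy above the minimum at the reactant end of the path at B3LYP-D3(BJ)/def2-SVP in the gas phase. A single-point energy on the same geometries yields a barrier of 96.8 kcal/mol in electronic energy above the minimum at the reactant end of the path at ωB97M-V/def2-TZVP//B3LYP-D3(BJ)/def2-SVP in the gas phase.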